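`Br[C:5]#[N+:2][O-:8].COC(=O)[C:9](CO)=[CH2:3]`

Ring to keep in view: five atoms, C5, N2, O8, C3 and C9, which are the reacting atoms at the transition state. Three of them come from `Br[C:5]#[N+:2][O-:8]`, a small molecule with a three-atom chain and a bromine. C5 carries the bromine and is triple-bonded to N2, N2 has the formal plus charge, and O8 at the other end of the chain has the formal minus charge. The other two come from `COC(=O)[C:9](CO)=[CH2:3]`, a methyl acrylate with a hydroxymethyl group on its substituted alkene carbon. C9 carries the methyl ester group and the hydroxymethyl group and is double-bonded to C3, a methylene end with two hydrogens.

Two bonds form in this step: C5-C9 joins the bromine-bearing carbon to the carbon with the ester group, and O8-C3 joins the oxygen to the methylene end. In the same step C5-N2 drops to a double bond and C9-C3 drops to a single bond. O8-N2 is drawn as a single bond on both sides of the arrow. No hydrogen moves and no group leaves.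

The product is `COC(=O)[C@@:9]1(CO)[C:5](Br)=[N:2][O:8][CH2:3]1`, a neutral five-membered ring with an oxygen and a nitrogen bonded to each other. The bromine stays on C5, which is now a ring carbon with its double bond to N2. The ester and hydroxymethyl groups both stay on C9, now a ring carbon with four carbon neighbours and a stereocentre, drawn as one enantiomer. C3 ends up as the ring methylene between C9 and O8, with its two hydrogens.

As drawn, this reaction is a 1,3-dipolar cycloaddition of a nitrile oxide to an alkene; a card of that class is counted over 48 such reactions that we have computed ourselves, each with a path that joins its two ends; all of them are computed here along the path that bonds the substituted carbon of the alkene to the carbon end of the dipole, pair a nitrile oxide with a 1,1-disubstituted alkene, and vary in the group on the nitrile oxide's carbon and in the group on the acrylate carbon that bears the ester; of this reaction the same holds, and the card was counted without it. At ωB97M-V/def2-TZVP//B3LYP-D3(BJ)/def2-SVP in the gas phase, all energies are electronic; a barrier counts from the separated molecules. The card's barriers have a median of 11.9 kcal/mol, which is the card's estimate for this reaction; eight of ten lie between 9.2 kcal/mol and 14.7 kcal/mol. Tried on its own members, each left out in turn, the median of the others misses the calculated barrier by 1.8 kcal/mol on the mean; 58% of these estimates lie within two kcal/mol. For this reaction the calculation gives a barrier of 8.3 kcal/mol. Against the card's middle eight tenths this barrier lies under the span's lower end. At 3.6 kcal/mol too high, the estimate's miss is larger than the card's mean error of 1.8 kcal/mol. At the saddle point, C5-C9: between 2.20 Å and 2.29 Å in eight of ten of the card's reactions, 2.24 Å in their median, which is the estimate, 2.32 Å in the calculation, 0.08 Å apart; O8-C3: between 2.11 Å and 2.25 Å in eight of ten of the card's reactions, 2.20 Å in their median, which is the estimate, 2.18 Å in the calculation, 0.02 Å apart. Which of the two forming bonds is the longer, the estimate has right: C5-C9. Judged by how far the bond changes have come, the transition state is early.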